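Notes to self on the addition of `C=C(C)C=O` to `CCc1ccco1`, starting from the drawings. In the furan `CC[c:8]1o[cH:5][cH:9][cH:7]1` the two carbons next to the ring oxygen are C8 and C5. C8 carries the ethyl group, C5 carries only a hydrogen. Between them run C7 and C9, each with one hydrogen. In the alkene partner `C[C:2](C=O)=[CH2:1]`, C2 carries a methyl group and the aldehyde group, while C1 is a plain methylene end.

The product is `CC[C@@:8]12O[C@@H:5]([CH:9]=[CH:7]1)[CH2:1][C@@:2]2(C)C=O`. Two new bonds are there: C8-C2 forms and C5-C1 forms. C8-C7 drops to a single bond, C9-C5 drops to a single bond, and C2-C1 drops to a single bond. C7-C9 rises to a double bond. The oxygen stays bonded to C8 and C5 and ends up as a bridge across the new carbocycle. C8 and C2 are joined to each other, and each of them ends up with four non-hydrogen neighbours. At the saddle point the reacting atoms form a ring of six atoms; its shape is endo, with the aldehyde partner s-cis.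

Bookkeeping on the energies: barriers are counted from the separated molecules; unless something else is named they are given in electronic energy, in the gas phase, at B3LYP-D3(BJ)/def2-SVP. The saddle point and the minima on both sides were optimised at B3LYP-D3(BJ)/def2-SVP, and every other level is a single point on those geometries.

Questions to keep open while reading on. How high is the barrier at the level of the geometries? What does each of the other three levels do to that number, and by how much?

Shifts come ahead of the absolute values, taking the levels by functional and then by basis set. To start, in electronic energy in the gas phase, the change from B3LYP-D3(BJ)/def2-SVP to PBE0-D3(BJ)/def2-SVP//B3LYP-D3(BJ)/def2-SVP lowers the barrier, counted from the separated molecules, by 2.5 kcal/mol. Next, in electronic energy in the gas phase, the change from B3LYP-D3(BJ)/def2-SVP to PBE0-D3(BJ)/def2-TZVP//B3LYP-D3(BJ)/def2-SVP moves the barrier, counted from the separated molecules, by 0.4 kcal/mol, which counts as about the same. Finally, in electronic energy in the gas phase, the change from B3LYP-D3(BJ)/def2-SVP to ωB97M-V/def2-TZVP//B3LYP-D3(BJ)/def2-SVP raises the barrier, counted from the separated molecules, by 6.5 kcal/mol.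

Now the barriers themselves, same order of levels: on the geometries optimised at B3LYP-D3(BJ)/def2-SVP, the saddle point's and those of the minima on both sides, the barrier in electronic energy above the separated molecules in the gas phase comes to 13.2 kcal/mol at B3LYP-D3(BJ)/def2-SVP, 10.7 kcal/mol at PBE0-D3(BJ)/def2-SVP, 13.6 kcal/mol at PBE0-D3(BJ)/def2-TZVP and 19.7 kcal/mol at ωB97M-V/def2-TZVP.

Reaction energies get their own paragraph, again in that order. The geometry's own level has a reaction energy in electronic energy between the separate, relaxed molecules of the two sides at B3LYP-D3(BJ)/def2-SVP in the gas phase that comes to -5.0 kcal/mol. Then comes a reaction energy in electronic energy between the separate, relaxed molecules of the two sides at PBE0-D3(BJ)/def2-SVP//B3LYP-D3(BJ)/def2-SVP in the gas phase that comes to -13.9 kcal/mol. After that comes a reaction energy in electronic energy between the separate, relaxed molecules of the two sides at PBE0-D3(BJ)/def2-TZVP//B3LYP-D3(BJ)/def2-SVP in the gas phase that comes to -9.8 kcal/mol. The remaining entry is a reaction energy in electronic energy between the separate, relaxed molecules of the two sides at ωB97M-V/def2-TZVP//B3LYP-D3(BJ)/def2-SVP in the gas phase that comes to -10.1 kcal/mol.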